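`FC(F)(F)c1ccc([N:1]=[N+:5]=[N-:2])cc1.CC(=O)O[CH:6]=[CH2:3]`

Both reactions join the aryl azide `[N-:2]=[N+:5]=[N:1]c1ccc(C(F)(F)F)cc1`, whose ring carries a trifluoromethyl group para to the azide, to a terminal alkene. The aryl ring sits on N1, which bonds to C6, while the terminal nitrogen N2 bonds to C3. C3 is a methylene end with no group on it. C6 bears the one group that differs: an acetoxy group, joined through its oxygen, in `[CH2:3]=[CH:6]OC(C)=O`, and a methyl group in `[CH2:3]=[CH:6]C`. That places the change on an atom that gains a bond. The new bonds N1-C6 and N2-C3 close a ring of five atoms, and C6-C3 and N1-N5 each drop to a single bond.

From the structures alone, the forecaster reasoned that the trifluoromethyl group would drain electron density from the azide and lower its empty orbital. The filled orbital of the alkene would then be the main partner of that empty orbital, and the barrier should drop as the alkene becomes a better donor. The methyl group was expected to activate the double bond only weakly. The forecaster argued that the oxygen lone pair of the acetoxy group would be conjugated with the double bond, and that the acyl part would pull some of that donation back. Even so, the alkene with the acetoxy group should be the better nucleophile. The forecaster concluded that the acetoxy member would have the lower barrier, and that the acyl group would blunt the advantage.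

Unless something else is named, an energy here is an electronic energy at ωB97M-V/def2-TZVP on geometries from B3LYP-D3(BJ)/def2-SVP in the gas phase, and a barrier is counted from the separated molecules. The blind forecast that the acetoxy member would have the lower barrier holds: the barrier in electronic energy above the separated molecules at ωB97M-V/def2-TZVP//B3LYP-D3(BJ)/def2-SVP in the gas phase for the acetoxy member, 16.7 kcal/mol, is lower than that for the methyl member, 18.6 kcal/mol. On the size of the difference, the blind forecast of 2.0 kcal/mol for the gap by which the acetoxy member would lie below the other, both barriers taken in electronic energy above the separated molecules at ωB97M-V/def2-TZVP//B3LYP-D3(BJ)/def2-SVP in the gas phase, came out 0.1 kcal/mol too large, which counts as a hit. In the calculation, the barrier in electronic energy above the separated molecules at ωB97M-V/def2-TZVP//B3LYP-D3(BJ)/def2-SVP in the gas phase of the acetoxy member lies 1.9 kcal/mol below that of the methyl member.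

At the transition states, the bond to inspect next is N1-C6, which touches the varied group, and then N2-C3 at the methylene end. N2-C3 at the transition state of the acetoxy member, 2.06 Å, is shorter than N1-C6, 2.21 Å, and N2-C3 at the transition state of the methyl member, 2.09 Å, is shorter than N1-C6, 2.22 Å. By bond order is meant the Wiberg bond order in the IAO basis, at B3LYP-D3(BJ)/def2-SVP. The two members are about the same in the N1-C6 distance, the mean share of their change in bond order that the two forming bonds have made and the synchronicity, all at the transition state. For the place of the saddle point on the path, the transition state is early in both members. The step ends in the closed ring, and the reaction energy in electronic energy between the separate, relaxed molecules of the two sides at ωB97M-V/def2-TZVP//B3LYP-D3(BJ)/def2-SVP in the gas phase for the acetoxy member, -35.1 kcal/mol, is lower than that for the methyl member, -31.9 kcal/mol. Taken at the level of the geometries themselves, the barrier in electronic energy above the separated molecules at B3LYP-D3(BJ)/def2-SVP in the gas phase for the acetoxy member, 9.9 kcal/mol, is lower than that for the methyl member, 12.2 kcal/mol.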